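Two bonds have to be made in `O=[C:7]=[C:6](Cl)Cl.FC[C:3]#[CH:8]>>O=[C:7]1[C:6](Cl)(Cl)[CH:8]=[C:3]1CF`: C6-C8 and C7-C3. No bond is broken outright. C6-C7 drops to a single bond, and C3-C8, a triple bond in the alkyne, stands as a double bond in the product.

The labels say which end goes where. C6 carries both chlorines and C7 carries the oxygen, while C3 bears the fluoromethyl group and C8 bears the hydrogen. The new links therefore join the chlorine-bearing carbon to the hydrogen-bearing end of the alkyne, and the carbonyl carbon to the other end. The product as drawn holds a four-membered ring.

The step drawn here, read from left to right, is a [2+2] cycloaddition of a ketene with an alkyne to a cyclobutenone.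

What does this step cost? The saddle point and the minima on both sides were optimised at B3LYP-D3(BJ)/def2-SVP in the gas phase, and every other level here is a single point on those structures. How high is the barrier at the level of the geometry, what do the other levels give for this saddle point, and how far does each stand from the geometry's own level?

Unless the sentence names something else, read every energy as electronic energy at B3LYP-D3(BJ)/def2-SVP in the gas phase and every barrier as measured from the separated molecules. For the closing of the ring, the calculation arrives at a barrier that comes to 13.2 kcal/mol in electronic energy above the separated molecules at B3LYP-D3(BJ)/def2-SVP in the gas phase.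

What do the other levels give? With the dispersion term left out, the single point carries a barrier that comes to 19.3 kcal/mol in electronic energy above the separated molecules at B3LYP/def2-SVP//B3LYP-D3(BJ)/def2-SVP in the gas phase. The next single point keeps the basis set and the dispersion term, swaps the functional, and returns a barrier that comes to 10.3 kcal/mol in electronic energy above the separated molecules at PBE0-D3(BJ)/def2-SVP//B3LYP-D3(BJ)/def2-SVP in the gas phase. The last one differs in both functional and basis set, and it yields a barrier that comes to 18.4 kcal/mol in electronic energy above the separated molecules at M06-2X/6-311+G(d,p)//B3LYP-D3(BJ)/def2-SVP in the gas phase.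

What separates the two sides of the step? For the drawn product the calculation has a -58.5 kcal/mol reaction energy in electronic energy between the separate, relaxed molecules of the two sides at B3LYP-D3(BJ)/def2-SVP in the gas phase. With the dispersion term left out comes a -53.2 kcal/mol reaction energy in electronic energy between the separate, relaxed molecules of the two sides at B3LYP/def2-SVP//B3LYP-D3(BJ)/def2-SVP in the gas phase. The single point with the swapped functional holds a -67.7 kcal/mol reaction energy in electronic energy between the separate, relaxed molecules of the two sides at PBE0-D3(BJ)/def2-SVP//B3LYP-D3(BJ)/def2-SVP in the gas phase, and the last of the series has a -56.1 kcal/mol reaction energy in electronic energy between the separate, relaxed molecules of the two sides at M06-2X/6-311+G(d,p)//B3LYP-D3(BJ)/def2-SVP in the gas phase.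

How far does each barrier stand from the one at the geometry's own level? Begin with the dispersion term: at B3LYP-D3(BJ)/def2-SVP, in electronic energy, the D3(BJ) dispersion term lowers the barrier, counted from the separated molecules, by 6.1 kcal/mol. For the next level in the series, from B3LYP-D3(BJ)/def2-SVP to PBE0-D3(BJ)/def2-SVP//B3LYP-D3(BJ)/def2-SVP the barrier, counted from the separated molecules, falls by 2.9 kcal/mol; both barriers are in electronic energy in the gas phase. Last comes the level with the other basis set: from B3LYP-D3(BJ)/def2-SVP to M06-2X/6-311+G(d,p)//B3LYP-D3(BJ)/def2-SVP the barrier, counted from the separated molecules, rises by 5.2 kcal/mol; both barriers are in electronic energy in the gas phase.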